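As drawn, the reaction is `FC(F)[C:8]#[N+:7][S-:6].C1C[C:3](=[O:1])CCO1>>FC(F)[C:8]1=[N:7][S:6][C:3]2(CCOCC2)[O:1]1`.

The step drawn here, read from left to right, is a 1,3-dipolar cycloaddition of a nitrile sulfide to a carbonyl group.

Which groups stand at the reacting atoms? In the nitrile sulfide `FC(F)[C:8]#[N+:7][S-:6]`, C8 carries a difluoromethyl group, whose carbon bears two fluorine atoms and one hydrogen atom. C8 is joined to N7 by a triple bond, and N7 is joined to S6 by a single bond. S6 is the terminal atom of this chain. The drawn formal charges are plus on N7 and minus on S6.

What does the other molecule offer? The ketone `[O:1]=[C:3]1CCOCC1` has a six-membered ring with one ring oxygen. C3 is the carbonyl carbon, double-bonded to O1, and a methylene group stands on each side of it. Each of these is joined through a second methylene group to the ring oxygen.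

Which atoms are joined? The ends of the chain, C8 and S6, meet the two atoms of the carbonyl group. C8-O1 forms, and S6-C3 forms. That makes two new bonds, one at each end of the chain.

What becomes of the bonds already present? C8-N7 drops to a double bond, and O1-C3 drops to a single bond. The difluoromethyl group, the four methylene groups and the ring oxygen take part in no bond change.

What is new in the product `FC(F)[C:8]1=[N:7][S:6][C:3]2(CCOCC2)[O:1]1`? It has a five-membered ring of C8, N7, S6, C3 and O1, and it carries no formal charges. C8 now bears O1 beside its difluoromethyl group. S6 bears C3, and O1 bears C3. C3 had three neighbours in the ketone and now has four: S6, O1 and its two methylene groups. It is a spiro centre, shared by the new ring and the six-membered ring.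

In this class two molecules meet at the saddle point; level, geometries and harmonic frequencies: B3LYP-D3(BJ)/def2-SVP; ideal gases, 298.15 K, 1 atm each; barriers count from the separated molecules.

The Gibbs free energy of activation is the electronic barrier plus the changes in zero-point energy and thermal enthalpy, plus the entropy term, which is minus the temperature times the change in entropy.

3.5 kcal/mol in electronic energy, 16.5 kcal/mol in free energy: a correction of +13.0 kcal/mol.

Two molecules become one unit at the saddle point, so free motion turns into vibration: the entropy term alone comes to +12.3 kcal/mol.

Over 42 counted reactions of the class: a median of +13.8 kcal/mol, +12.3 kcal/mol to +15.1 kcal/mol for four in five; here it lies inside that range.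

A margin of 1.5 kcal/mol around the electronic barrier plus 13.8 kcal/mol took in at least four in five of these reactions: keep it for a further reaction.

This reaction's own sum, 17.3 kcal/mol, misses the computed 16.5 kcal/mol by 0.8 kcal/mol: inside the margin.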